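First sight of the structures falls on the drawn reaction, `CC(C)[CH:4]=[O+:8][BH-:3](C)C>>CC(C)[CH2:4][O:8][B:3](C)C`. The forecaster reasoned that the bond from O8 to B3 would leave C4 strongly electrophilic. As drawn, from left to right, this step is a hydride shift from boron to carbon in the Lewis adduct of a borane and a carbonyl compound. In the reactant, C4 carries the isopropyl group and one hydrogen and is doubly bonded to O8, which bears a formal positive charge. B3 bears a formal negative charge and holds two methyl groups, H3 and O8. In the product, C4 holds the former H3, and both O8 and B3 are formally neutral. As drawn, H3-C4 forms, B3-H3 breaks and C4-O8 drops to a single bond.

The forecaster pictured a cyclic transition state in which H3 would pass from B3 to C4. It reasoned that the two methyl groups would make the boron electron-rich and weaken its hold on H3. The isopropyl group should temper the electrophilic carbon slightly. The forecaster thought that this group would point away from the incoming hydride and would not raise the barrier much. The forecaster assumed that the cyclic transition state would carry some cost, which would keep the barrier from vanishing. It argued that the charge separation of the reactant would collapse into a neutral product. That collapse should supply a large driving force. The forecaster concluded that this force and the preorganization of the adduct would make the barrier low. With so much energy to release, the transition state should resemble the reactant. B3-H3 should be stretched only modestly beyond its normal length. H3-C4 should still be long. The forecaster inferred that the transition state would be early.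

The energies come next. Energies are given in free energy (harmonic, 1 M) at ωB97M-V/def2-TZVP//B3LYP-D3(BJ)/def2-SVP in the gas phase, unless something else is named, and a barrier is counted from the reactant at its lowest located minimum. Between the two sides of the step stands a reaction energy in free energy (harmonic, 1 M) between the separate, relaxed molecules of the two sides at ωB97M-V/def2-TZVP//B3LYP-D3(BJ)/def2-SVP in the gas phase that comes to -44.2 kcal/mol. How high is the saddle point on the way there? The calculation has a barrier in free energy (harmonic, 1 M) above the reactant at its lowest located minimum at ωB97M-V/def2-TZVP//B3LYP-D3(BJ)/def2-SVP in the gas phase that comes to 10.4 kcal/mol. The blind forecast of 9.0 kcal/mol for the barrier in free energy (harmonic, 1 M) above the reactant at its lowest located minimum at ωB97M-V/def2-TZVP//B3LYP-D3(BJ)/def2-SVP in the gas phase came out 1.4 kcal/mol too low, which counts as a hit.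

What kind of point is this? The computed structure has a single imaginary frequency of 261i cm-1. H3-C4 makes up 97% of the stretching of the two forming and breaking bonds in the imaginary mode, and B3-H3 makes up 3% of the stretching of the two forming and breaking bonds in the imaginary mode. Along the path the bonds change in one stage.

How long are the two bonds to the migrating atom? The bond that breaks begins as B3-H3 at 1.23 Å at the reactant end of the path. Next comes B3-H3 at 1.25 Å at the transition state. The forecast of 1.38 Å for B3-H3 came out 0.13 Å too long. The new bond ends as H3-C4 at 1.10 Å at the product end of the path. The geometry of the saddle point has H3-C4 at 1.94 Å at the transition state. The forecast of 1.55 Å for H3-C4 came out 0.39 Å too short.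

The electronic structure of the same point comes next. Bond orders are Wiberg bond orders in the IAO basis and charges are IAO charges, at B3LYP-D3(BJ)/def2-SVP. The saddle point carries H3-C4 with a bond order of 0.09 at the transition state and B3-H3 with a bond order of 0.80. The two bonds to oxygen stand at C4-O8 with a bond order of 1.53 and B3-O8 with a bond order of 0.40.

Where does the charge sit? The boron atom pairs B3 with a charge of 0.08 e at the reactant end of the path with B3 with a charge of 0.17 e at the transition state. The migrating atom shows H3 with a charge of -0.07 e at the reactant end of the path beside H3 with a charge of -0.02 e at the transition state. The receiving carbon shows C4 with a charge of 0.29 e at the reactant end of the path beside C4 with a charge of 0.31 e at the transition state.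

How far have the bonds come at the saddle point? H3-C4 has covered 10% of the way to its product bond order, and B3-H3 has covered 15% of the way to its product bond order. The two forming and breaking bonds have made 12% of their change in bond order on average, with a synchronicity of 0.78 at the transition state. The blind forecast that the transition state would be early holds: this is an early transition state.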